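Begin at the reactant end of the path, before any bond has started to change. Here is the reaction as drawn, left to right, with the reacting atoms numbered: `Fc1c(F)c(F)c(/[CH:2]=[CH:7]/[CH2:6][O:9][C:5](C(Cl)(Cl)Cl)=[NH:3])c(F)c1F>>Fc1c(F)c(F)c([C@H:2]([NH:3][C:5](C(Cl)(Cl)Cl)=[O:9])[CH:7]=[CH2:6])c(F)c1F`.

As drawn, from left to right, this step is a [3,3]-sigmatropic rearrangement of an allylic imidate to an amide (the Overman type).

What do you have on the left? One open-chain molecule, the imidate. Its central carbon C5 carries a trichloromethyl group, a double bond to N3 and a single bond to O9, and N3 carries one hydrogen. From O9 the chain runs on to the methylene carbon C6, then to C7, which holds one hydrogen and a double bond to C2. And what sits on C2? One hydrogen and a pentafluorophenyl group: a benzene ring with fluorine on all five of its free positions, joined to C2 directly.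

What do you have on the right? Again one molecule, now an amide, built from the same atoms. C5 keeps its trichloromethyl group, and it now has a double bond to O9 and a single bond to N3, which keeps its hydrogen. C2 has become a carbon with four different groups: the pentafluorophenyl group, N3, one hydrogen and C7. C7 and C6 now make a vinyl group, with C6 as its methylene end.

Which bonds must change to get you from left to right? N3-C2 forms. O9-C6 breaks. C5-O9 rises to a double bond, and N3-C5 drops to a single bond. C6-C7 rises to a double bond, and C7-C2 drops to a single bond.

Now read along the chain N3, C5, O9, C6, C7, C2. The new bond joins its two ends, and the bond that breaks stands in its middle. In the calculation these six atoms form a ring at the saddle point, lying roughly as in the chair form of cyclohexane. What do the reacting atoms bear? The pentafluorophenyl group stands on C2, at the new bond. The trichloromethyl group stands on C5, in the part of the chain between N3 and O9. C6, at the bond that breaks, carries two hydrogens and no other group.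

Counted from the minimum at the reactant end of the path, the energies are electronic, at B3LYP-D3(BJ)/def2-SVP in the gas phase; how far a bond has come is measured by the share made of its change in Wiberg bond order from end to end of the path. 29.8 kcal/mol is the barrier, -12.8 kcal/mol the reaction energy. The saddle point in numbers: N3-C2 2.23 Å (bond order 0.28) and O9-C6 2.07 Å (bond order 0.31). On the mean the two forming and breaking bonds have come 48% of their way at the saddle point; the 221 steps of its class computed alike show a median of 44%, eight of ten between 41% and 47%: this step lies at the upper edge of that span, within a point of its end. Up to a reaction energy of -20.4 kcal/mol, their median, these steps make up the more downhill half, with saddle points at a median of 43%; the other half at 46%: 3 points apart, the more downhill half the less far along, but step by step the tie is weak (a correlation of +0.46 between reaction energy and progress; under +0.50): in this class the two halves do not part clearly; this step is of the less downhill half. Three classes computed alike, in the order of their median reaction energies, each with that median and with the median of how far the bonds have come at its saddle points: a hydroboration of an alkyne by a free monomeric borane, boron and hydrogen adding to one side over four centres, 92 steps: -48.9 kcal/mol, 28%; this step's class, 221 steps: -20.4 kcal/mol, 44%; a five-centre loss of nitrous acid from a nitroalkane, 46 steps: +17.8 kcal/mol, 61%. Of every 100 steps of this step's class 0 have the bond in N3-C2's place further along at the saddle point, 94 the one in O9-C6's place, and in 6 the two are level or no call can be made; in this step O9-C6 is the further along. In this step's class the bonds have come within 3 points of the class's median in eight of ten or more of the steps: so much to allow for on a next step of the class.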